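`O=C1CC[N+:6](=[CH2:2])[N-:4]1.C1CC1[CH:1]=[CH2:3]`

Which bonds differ between the two sides of this step, and what is its reaction energy?

On the left, a carbonyl group stands next to N4 in `O=C1CC[N+:6](=[CH2:2])[N-:4]1`, and a cyclopropyl group sits on C1 in `C1CC1[CH:1]=[CH2:3]`; on the right stands `O=C1CC[N:6]2[CH2:2][CH2:3][C@H:1](C3CC3)[N:4]12`. As drawn, from left to right, this step is a 1,3-dipolar cycloaddition of an azomethine imine to an alkene.

The azomethine imine is a five-membered ring that holds the carbonyl group, two methylene groups and two nitrogen atoms. N6 carries the positive formal charge and, outside the ring, the methylene carbon C2, joined to it by a double bond. N4 carries the negative formal charge. The alkene has C3 as its unsubstituted methylene end, and C1 is the carbon that bears one hydrogen and the cyclopropyl group.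

The product is a single molecule with no formal charges. Two bonds form. C2-C3 is a new bond between the two methylene carbons, and N4-C1 is a new bond between the negatively charged nitrogen and the carbon that bears the cyclopropyl group. C2-N6 drops to a single bond, and C3-C1 drops to a single bond. The atoms N6, C2, C3, C1 and N4 close a new ring that shares the nitrogen-nitrogen bond with the original ring. The product holds two five-membered rings joined in this way. C1 is a stereocentre in the product, drawn as one configuration.

In this class two molecules become one; each reaction energy is the difference between the separate, relaxed molecules of the two sides: what the product side has, less what the reactant side has; the level is B3LYP-D3(BJ)/def2-SVP in the gas phase, for geometries and harmonic frequencies too; 298.15 K, every species an ideal gas at 1 atm. This step's reaction energy: -45.5 kcal/mol in electronic energy, -26.4 kcal/mol in free energy; the correction is +19.1 kcal/mol. The entropy term alone comes to +15.3 kcal/mol: the product is one molecule where two moved and turned freely, and that motion is now vibration; zero-point energy and thermal enthalpy make up the other +3.8 kcal/mol of the correction. Leaving the class aside and counting all 22,021 computed steps in which two molecules become one, none larger than 28 non-hydrogen atoms, the correction has a median of +18.1 kcal/mol, and four in five lie between +16.1 kcal/mol and +19.7 kcal/mol; a step of an unknown class can go by this: add 18.1 kcal/mol to its electronic reaction energy, give or take 2.0 kcal/mol. That count is mostly of cycloadditions, though, and a whole class of any kind can lie outside its margin, often at about 15 kcal/mol. Among 238 counted steps of this class the median correction is +18.7 kcal/mol; +17.7 kcal/mol to +19.7 kcal/mol holds four in five; this step's own correction lies inside that range. For a further step of the class: add 18.7 kcal/mol to its electronic reaction energy to obtain the one in free energy; margin 1.0 kcal/mol, as far as that range reaches from the median; neither margin says how accurate a reaction energy is at this level: each measures the spread of the correction. Here the rule by the count of molecules yields -27.4 kcal/mol and the calculation -26.4 kcal/mol: a gap of 1.0 kcal/mol, inside that rule's margin of 2.0 kcal/mol. With the class known, -45.5 kcal/mol plus 18.7 kcal/mol comes to -26.8 kcal/mol, which leaves 0.4 kcal/mol to the computed -26.4 kcal/mol, inside the class's margin of 1.0 kcal/mol; of the two the class's rule lands nearer.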